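Two new bonds have to be made in `Fc1ccccc1[C:9]#[N+:2][S-:4].C[C:8](C)=[CH2:3]>>C[C:8]1(C)[S:4][N:2]=[C:9](c2ccccc2F)[CH2:3]1`: C9-C3 forms and S4-C8 forms. Nothing in the drawing breaks outright, yet two further bonds change: C9-N2 drops to a double bond and C3-C8 drops to a single bond. In `Fc1ccccc1[C:9]#[N+:2][S-:4]` a chain of three atoms runs C9, N2, S4; C9 carries a benzene ring with a fluorine next to the point of attachment, N2 a formal positive charge and S4 a formal negative charge. In `[CH2:3]=[C:8](C)C` the double bond joins C3, a methylene end, to C8, which bears two methyl groups. So the ends of the chain meet the two alkene carbons: C9 meets the methylene end, and S4 meets the carbon with the methyl groups. The product `CC1(C)CC(c2ccccc2F)=NS1` has a five-membered ring of sulfur, nitrogen and three carbons, with both methyl groups on the carbon bound to sulfur. The step drawn here, read from left to right, is a 1,3-dipolar cycloaddition of a nitrile sulfide to an alkene.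

The saddle point of this step and the minima on both sides were optimised at B3LYP-D3(BJ)/def2-SVP, and every other level met here is a single point on those geometries. What does going to another level do to the barrier of this one saddle point? Which way does the number go at each level, and by how much? And what becomes of the reaction energy? Unless something else is named, an energy here is an electronic energy at B3LYP-D3(BJ)/def2-SVP in the gas phase, and a barrier is counted from the separated molecules.

The shifts come first, one level at a time. In the calculation, set against B3LYP-D3(BJ)/def2-SVP, B3LYP/6-31G(d)//B3LYP-D3(BJ)/def2-SVP raises the barrier, counted from the separated molecules, by 9.2 kcal/mol, both in electronic energy in the gas phase. The next level shares its basis set with the one just named. On the same geometries, set against B3LYP-D3(BJ)/def2-SVP, M06-2X/6-31G(d)//B3LYP-D3(BJ)/def2-SVP raises the barrier, counted from the separated molecules, by 4.1 kcal/mol, both in electronic energy in the gas phase. The last of the three shares its basis set with the geometry's own level. Here, set against B3LYP-D3(BJ)/def2-SVP, PBE0-D3(BJ)/def2-SVP//B3LYP-D3(BJ)/def2-SVP moves the barrier, counted from the separated molecules, by 0.5 kcal/mol, which counts as about the same, both in electronic energy in the gas phase.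

The barriers themselves stand in the same order. The reference is a 6.7 kcal/mol barrier in electronic energy above the separated molecules at B3LYP-D3(BJ)/def2-SVP in the gas phase. The first single point yields a 15.9 kcal/mol barrier in electronic energy above the separated molecules at B3LYP/6-31G(d)//B3LYP-D3(BJ)/def2-SVP in the gas phase. The second yields a 10.8 kcal/mol barrier in electronic energy above the separated molecules at M06-2X/6-31G(d)//B3LYP-D3(BJ)/def2-SVP in the gas phase. The third yields a 6.2 kcal/mol barrier in electronic energy above the separated molecules at PBE0-D3(BJ)/def2-SVP//B3LYP-D3(BJ)/def2-SVP in the gas phase.

There remains the energy of the whole step, from the two separate molecules to the closed five-membered ring. The reference here is a reaction energy in electronic energy between the separate, relaxed molecules of the two sides at B3LYP-D3(BJ)/def2-SVP in the gas phase that comes to -44.4 kcal/mol. The first single point yields a reaction energy in electronic energy between the separate, relaxed molecules of the two sides at B3LYP/6-31G(d)//B3LYP-D3(BJ)/def2-SVP in the gas phase that comes to -35.5 kcal/mol. For the second comes a reaction energy in electronic energy between the separate, relaxed molecules of the two sides at M06-2X/6-31G(d)//B3LYP-D3(BJ)/def2-SVP in the gas phase that comes to -50.2 kcal/mol. The third closes the series with a reaction energy in electronic energy between the separate, relaxed molecules of the two sides at PBE0-D3(BJ)/def2-SVP//B3LYP-D3(BJ)/def2-SVP in the gas phase that comes to -53.5 kcal/mol.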